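`CCC(=O)/[CH:7]=[CH:6]/[CH2:1][SiH:3](C)C`

A propanoyl group on C7 and a dimethylsilyl group on C1 mark the reacting atoms of this step: `CCC(=O)/[CH:7]=[CH:6]/[CH2:1][SiH:3](C)C>>CCC(=O)[C@@H:7]([CH:6]=[CH2:1])[SiH:3](C)C`. As drawn, from left to right, this step is a 1,3-silyl shift of an allylsilane.

The reactant is an open chain. Its carbonyl carbon carries an ethyl group and is bonded directly to C7, one carbon of the alkene; C6 is the other. The double bond between them is drawn trans, with the carbonyl carbon on C7 and the methylene carbon C1 on C6 across it. C7 and C6 each bear one hydrogen. C1 bears two hydrogens and is joined to C6 on one side and to Si3 on the other. Si3 bears two methyl groups and one hydrogen, and all three of these substituents stay on silicon in the product.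

Four bonds change across the chain of C1, C6 and C7. Si3-C7 forms and Si3-C1 breaks, which carries Si3 from one end of that three-carbon chain to the other. C1-C6 rises to a double bond, and C6-C7 drops to a single bond. The hydrogens on the three chain carbons stay where they are, and the ethyl group and the carbonyl group appear in neither list of bonds made or lost. Reactant and product are therefore isomers.

In the product, C1 is the terminal methylene of a vinyl group and C6 is the inner carbon of that group. C7 is now a saturated carbon with four different substituents: a hydrogen, the propanoyl group, the vinyl group and the dimethylsilyl group. It is a stereocentre, drawn with one configuration, and the reactant has no stereocentre. The carbonyl group stands directly on the alkene in the reactant. In the product, C7 separates the carbonyl carbon from the vinyl group, and Si3 sits on the carbon next to the carbonyl carbon.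

How far a bond has come means the share that it has made of its change in Wiberg bond order between the path's two ends; energies are electronic, at B3LYP-D3(BJ)/def2-SVP, in the gas phase, counted from the minimum at the reactant end of the path. This step's barrier is 42.6 kcal/mol and its reaction energy +2.2 kcal/mol. The saddle point in numbers: Si3-C7 2.44 Å (bond order 0.20) and Si3-C1 2.47 Å (bond order 0.19). At the saddle point the two forming and breaking bonds have come 52% of their way on the mean; its class, 45 steps computed alike, has a median of 52%, with eight of ten from 50% to 54%: this step lies inside that span. Halved at the median of their reaction energies, +4.2 kcal/mol, these steps show a median of 51% at the saddle points of the less uphill half and of 53% in the other half: in this class the bonds have come less far at the saddle points of the less uphill steps; this step is of the less uphill half. Beside two other classes computed alike, from the most downhill on, each with its median reaction energy and the median of how far the bonds have come at its saddle points: a retro-Diels-Alder loss of dinitrogen from the bicyclic adduct of an azine and an alkene, 208 steps: -35.3 kcal/mol, 39%; a 1,3-shift of a silyl group from carbon to oxygen, 56 steps: -7.7 kcal/mol, 54%; this step's class, 45 steps: +4.2 kcal/mol, 52%. In 0 of every 100 steps of this step's class the bond that stands in Si3-C7's place is further along at the saddle point than the one in Si3-C1's, in 100 the other way round; in 0 the two are level or no call can be made; in this step Si3-C1 is the further along. Within 2 points of the median of this step's class: there lie eight of ten or more of its steps, and so much a next step of the class has to allow for; less far the less uphill that next step is.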